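A: On seeing `C[O:3][NH:5][N:8]=[C:9]=O` and `[H]/[N:5]=[N:8]/[C:9](=O)[O:3]C`, the forecaster thought of a shift of the methoxy oxygen across two atoms. As drawn, N5-O3 breaks and O3-C9 forms. The reacting atoms N5, N8, C9 and O3 close a ring of four atoms at the transition state.

B: What did it make of that ring?

A: The forecaster reasoned that a four-membered arrangement would leave the migrating oxygen poorly aligned toward both of its partners. It expected that misalignment to cost energy.

B: And what should pull the cost down again?

A: The forecaster judged the nitrogen-oxygen single bond to be weak, so that stretching it should be cheap. It reasoned that the isocyanate carbon would take up an oxygen readily, so that the new bond should begin to pay back soon. The forecaster concluded that the climb would lie above that of polar additions and below that of hydrocarbon shifts through a ring of this size.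

B: How did it picture the geometry at the top?

A: The forecaster pictured both partial bonds as stretched, with the forming one expected to be the longer of the two. It argued that the release of energy should move the saddle point forward on the path (mistakenly, since by the Hammond postulate a release of energy moves it back toward the reactant), while the four-centre geometry should compress the range. Its committed guess was that the transition state would be central.

B: Then to the calculation, geometry before energy. What does the optimised saddle point look like?

A: It is a proper saddle point, with a single imaginary frequency of 615i cm-1. The breaking bond starts from N5-O3 measuring 1.42 Å at the reactant end of the path, and at the top the structure has N5-O3 measuring 1.84 Å at the transition state. The forecast of 1.85 Å for N5-O3 came out 0.01 Å too long, which counts as a hit.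

B: Now the forming bond.

A: The same structure shows O3-C9 measuring 1.72 Å, on the way to O3-C9 measuring 1.33 Å at the product end of the path. For this distance, the blind forecast of 1.95 Å for O3-C9 at the transition state came out 0.23 Å too long.

B: Which energy convention applies?

A: Throughout, energies are given in electronic energy at ωB97M-V/def2-TZVP//B3LYP-D3(BJ)/def2-SVP in the gas phase, unless something else is named, and a barrier is counted from the minimum at the reactant end of the path. The reaction ends with a reaction energy of -34.5 kcal/mol in electronic energy between the minima at the two ends of the path at ωB97M-V/def2-TZVP//B3LYP-D3(BJ)/def2-SVP in the gas phase. The climb to the four-membered saddle point comes out as a 37.3 kcal/mol barrier in electronic energy above the minimum at the reactant end of the path at ωB97M-V/def2-TZVP//B3LYP-D3(BJ)/def2-SVP in the gas phase. On that height, the blind forecast of 36.0 kcal/mol for the barrier in electronic energy above the minimum at the reactant end of the path at ωB97M-V/def2-TZVP//B3LYP-D3(BJ)/def2-SVP in the gas phase came out 1.3 kcal/mol too low, which counts as a hit.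

B: What remains is where the saddle point sits. How are bond orders defined here?

A: A note on definitions: the bond orders are of Wiberg's kind, in the IAO basis and the charges are IAO charges, at B3LYP-D3(BJ)/def2-SVP. The two bonds of the shift appear as O3-C9 with a bond order of 0.53 at the transition state and N5-O3 with a bond order of 0.57. The backbone has N8-C9 with a bond order of 1.44 and N5-N8 with a bond order of 1.34.

B: And as progress?

A: O3-C9 stands at 47% of its change in bond order, and N5-O3 stands at 42% of its change in bond order. On average the two forming and breaking bonds stand at 44% of their change in bond order. The calculation also finds a synchronicity of 0.94 at the transition state, and along the path the bonds change in one stage.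

B: The position, then?

A: The blind forecast that the transition state would be central holds: the transition state is central.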